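How far along is this step by the time it reaches its transition state? The reaction as drawn is `[CH:9]#[CH:3].C1CC1[S:7][OH:5]>>C1CC1[S@@:7]([CH:3]=[CH2:9])=[O:5]`. The step drawn here, read from left to right, is a syn addition of a sulfenic acid to an alkyne over five centres, giving the vinyl sulfoxide. Partner A is `[CH:9]#[CH:3]`, which bears C3 and C9, and partner B is `[OH:5][S:7]C1CC1`, which bears H5, O5 and S7.

Partner A has only hydrogens on its two carbons. Partner B carries a ring of three carbons. That ring is bonded to S7, S7 is bonded to O5, and O5 holds H5. Two new bonds form, C9-H5 and C3-S7, and O5-H5 breaks. The triple bond between C3 and C9 is a double bond in the product, and O5 stays on S7 as the sulfoxide oxygen, with O5-S7 going from a single to a double bond. Does the hydrogen travel on its own, or do all these bonds change in one go? How far has each come at the top of the path? Which partner gives up electrons? And how high is the climb?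

Take the path itself: along the path the bonds change in one stage. The optimised saddle point has C9-H5 at 1.49 Å and C3-S7 at 2.33 Å and O5-H5 at 1.13 Å at the transition state. For comparison, the ends of the path have C9-H5 measuring 1.10 Å and C3-S7 measuring 1.81 Å at the product end of the path, and O5-H5 measuring 0.97 Å at the reactant end of the path.

Lengths alone leave the progress of each bond open. Bond orders are Wiberg bond orders in the IAO basis and charges are IAO charges, at B3LYP-D3(BJ)/def2-SVP. C3-S7 stands at 47% of its change in bond order at the transition state, and C9-H5 stands at 34% of its change in bond order. For the bond that breaks, O5-H5 stands at 35% of its change in bond order. The hydrogen sits between its old and new partners, and at the transition state, O5-H5 and C9-H5 are about equally far along. On average the three forming and breaking bonds stand at 39% of their change in bond order at the transition state, and this is an early transition state.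

Now the flow of electrons between the two molecules. In the calculation, partner B has given up 0.19 e of charge at the transition state. The sulfur carries 0.33 e on S7 at the reactant end of the path and 0.64 e on S7 at the transition state. On the orbital side, the gap from the HOMO of partner B to the LUMO of partner A at B3LYP-D3(BJ)/def2-SVP, 7.1 eV, is smaller than the gap from the HOMO of partner A to the LUMO of partner B at B3LYP-D3(BJ)/def2-SVP, 7.9 eV.

That leaves the cost of the step. Unless something else is named, barriers are counted from the separated molecules and given in electronic energy, in the gas phase, at ωB97M-V/def2-TZVP//B3LYP-D3(BJ)/def2-SVP. The calculation gives a barrier that comes to 14.3 kcal/mol in electronic energy above the separated molecules at ωB97M-V/def2-TZVP//B3LYP-D3(BJ)/def2-SVP in the gas phase. A chemist choosing a solvent will ask about the medium next. At B3LYP-D3(BJ)/def2-SVP, in electronic energy, the SMD (solvation model based on density) continuum model of toluene in place of the gas phase moves the barrier, counted from the separated molecules, by 0.9 kcal/mol: the two values count as about the same. With a polar choice, at B3LYP-D3(BJ)/def2-SVP, in electronic energy, the SMD (solvation model based on density) continuum model of acetonitrile in place of the gas phase raises the barrier, counted from the separated molecules, by 2.3 kcal/mol.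

Where does the step end? The vinyl sulfoxide comes out with a -32.1 kcal/mol reaction energy in electronic energy between the separate, relaxed molecules of the two sides at ωB97M-V/def2-TZVP//B3LYP-D3(BJ)/def2-SVP in the gas phase.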